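Bond making and bond breaking at palladium define this step: `[Pd+:6]<-1<-2(<-[P:5](CC[P:2]2(C(C)C)C(C)C)(C(C)C)C(C)C)([c:4]2c(NNC(=O)c3ccc(C(=O)O)cc3)c(ccc2)Br)<-[CH2:1]=[CH2:3]1>>[Pd+:6]1<-2(<-[c:4]3([CH2:3][CH2:1]1)c(NNC(c1ccc(cc1)C(O)=O)=O)c(ccc3)Br)<-[P:2](C(C)C)(CC[P:5]2(C(C)C)C(C)C)C(C)C`. As drawn, C4-C3 forms, Pd6-C3 breaks and Pd6-C4 loosens. What happens here is the shift of an aryl carbon from cationic palladium to a bound alkene. Palladium holds the aryl ring through C4 and the alkene through C1 and C3. An arrow in the drawing marks a ligand atom that lends electrons to the metal, and neighbouring carbons with arrows are held side-on as one unit. OrbMol v2 (a neural network potential) yielded the coordinates and energies. At the start Pd6 carries bis(diisopropylphosphino)ethane. The aryl ring bears a hydrazide arm on the carbon next to C4 and a bromine atom on the following ring carbon, and the arm ends in a benzoyl group with a carboxylic acid at its para position. The system is a cation with one charge, treated without a counterion. At the end the ethane unit C3-C1 links C4 to Pd6, and the ring keeps its arm and its bromine. C4 stays on Pd6 at the end in a looser hold, drawn as an arrow. On Pd6, C4 lies opposite P5 at the start and C1 opposite P2 at the end; rearranged forms were left out.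

The forecaster had the structures, the type of step, the method and a remark on the start, and no number. The forecaster judged the cationic metal strongly electrophilic and took the diphosphine chelate to hold C4 and the alkene cis, with little rotation needed ahead of migration. It reasoned that an aryl group migrates readily, as its ring can stay bonded to palladium while C4 moves toward C3, and it pictured a saddle point fairly early to central along the path, with the metal-aryl bond only modestly stretched and the forming bond still long. The isopropyl groups were thought to crowd the plane and push the aryl toward the alkene, easing the barrier a little. The hydrazide arm was taken to keep the ring roughly perpendicular to the plane and perhaps to steady the start through a weak contact with the metal, which would add a little to the barrier. The forecaster judged the bromine to be mostly a spectator. It reasoned that swapping a carbon-carbon pi bond for a sigma bond, with the ipso arene contact partly refilling the vacant site, made the step clearly downhill.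

At the transition state C4-C3 comes to 1.99 Å; it is 2.68 Å in the first minimum and 1.53 Å in the second minimum. The forecast of 2.00 Å for C4-C3 in the transition structure was 0.01 Å too long. Pd6-C4 runs from 2.07 Å in the first minimum to 2.16 Å in the transition structure. The guess of 2.12 Å for Pd6-C4 at the transition state lay 0.04 Å too short. In the first minimum Pd6-C3 is 2.35 Å, at the saddle point 2.35 Å, in the second minimum 2.72 Å. At the transition state Pd6-C1 is 2.11 Å, in the second minimum 2.06 Å. C1-C3 reads 1.43 Å in the transition structure, against 1.35 Å in the first minimum and 1.52 Å in the second minimum. Pd6-P5 passes from 2.38 Å in the first minimum to 2.29 Å at the saddle and to 2.23 Å in the second minimum. At the saddle point Pd6-P2 is 2.34 Å; it is 2.30 Å in the first minimum and 2.40 Å in the second minimum. OrbMol v2 aims to copy ωB97M-V/def2-TZVPD, and a small network taught at that level on similar steps corrected the electronic energies. The alkene starts near the plane of the other ligands, so no turn from an upright form is in the barrier. Energies are gas-phase electronic energy, measured from the starting minimum. The computation finds a 10.7 kcal/mol barrier. One starting conformer lies behind the barrier. On the barrier the forecaster offered 15.0 kcal/mol, which is 4.3 kcal/mol too high. The step ends 6.6 kcal/mol below its start, with 17.3 kcal/mol for the reverse step. For the end minus the start the forecast was -16.0 kcal/mol, 9.4 kcal/mol too low.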